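Bonds to make and break, by atom label, for this one: `COC(=O)[C:7]1=[C:2](O[Si](C)(C)C)[O:3][C:5](=[O:10])[C:1]1=[O:4]>>COC(=O)[C:7]([C:2](O[Si](C)(C)C)=[O:3])=[C:1]=[O:4].[C-:5]#[O+:10]`. As drawn, from left to right, this step is a loss of carbon monoxide from a furan-2,3-dione to an alpha-oxoketene. Two bonds break, O3-C5 and C5-C1, and no bond forms between atoms that were apart in the reactant; the other drawn changes are changes of order. Note to self: read the reactant off the labels, slowly. It is a five-membered ring, and going round it gives C7, C2, O3, C5, C1, then back to C7. C7 and C2 share the ring double bond. Outside the ring, C7 carries the methyl ester group, and C2 carries a trimethylsilyloxy group, attached through its oxygen. O3 is the ring oxygen, with single bonds to C2 and C5. C5 is a ring carbonyl carbon bearing O10, and C1 is a ketone carbon bearing O4, lying between C5 and C7. C5 is the shared atom of the two breaking bonds. With O3-C5 and C5-C1 broken, C5 is bonded to O10 alone, and C5-O10 rises to a triple bond: this pair leaves as carbon monoxide. O3 now has C2 as its one neighbour, and O3-C2 rises to a double bond. C7-C2 drops to a single bond, and C1-C7 rises to a double bond. The organic product has no ring. C1 stands between double bonds to C7 and O4, the ketene unit, and C7 bears the methyl ester group and a trimethylsilyl ester group, whose carbonyl carbon is C2. Gas phase, electronic energies, barriers from the reactant at its lowest located minimum; the geometries come from B3LYP-D3(BJ)/def2-SVP. -0.6 kcal/mol: by so much this step's barrier moves from M06-2X/def2-TZVP, 22.4 kcal/mol, to ωB97M-V/def2-TZVP, 21.8 kcal/mol. Over 219 steps of the class, computed alike, that change has a median of -1.0 kcal/mol; its middle eight tenths run from -1.5 kcal/mol to -0.4 kcal/mol: this step lies inside that span. The barrier at M06-2X/def2-TZVP with the class's median added came within 0.6 kcal/mol of the barrier at ωB97M-V/def2-TZVP in eight of ten or more of these steps: allow for as much on a next step of the class. Held against this step: the sum, 21.4 kcal/mol, lies 0.4 kcal/mol from the barrier at ωB97M-V/def2-TZVP, 21.8 kcal/mol: inside the allowance.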